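I start where the forecaster started. The forecaster saw the structures, the bonds that change, the level and the medium. It saw no number from the calculation: no energy, no distance, no charge. I keep to that view for now. This is the drawing it worked from: `COC(=O)[CH-:5][S@+:7](C)[CH2:4][C:8](Cl)=[CH2:2]>>COC(=O)[C@@H:5]([CH2:2][C:8](Cl)=[CH2:4])[S:7]C`.

The step drawn here, read from left to right, is a [2,3]-sigmatropic rearrangement of an allylic sulfonium or ammonium ylide.

I read the left side. C5 carries the negative charge and the ester group. C5 is bonded to S7. S7 carries the positive charge and a methyl group, and it also holds C4. C4 is joined to C8. C8 bears the chlorine and is double-bonded to C2.

Now the right side. C2-C5 forms. C4-S7 breaks. C8-C4 rises to a double bond. C2-C8 drops to a single bond. Both formal charges are gone. S7 ends as a neutral sulfur bearing its methyl group and C5. That much I can read off the drawing.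

Next comes the forecaster's reasoning. The forecaster reasoned that the charge separation would be quenched as the ylide becomes a neutral thioether. It reasoned that this would make the step strongly exothermic. It concluded that the transition state should resemble the reactant and be early. The forecaster expected C2-C5 to be still long at that point. It expected C4-S7 to be only modestly stretched beyond its normal length.

For the barrier, the forecaster looked at the substituents. The forecaster argued that the ester group would delocalize the negative charge at C5 and stabilize the ylide. It reasoned that this would make the carbanion less nucleophilic and raise the barrier. The forecaster judged that the chlorine on C8 would make C2 a somewhat better acceptor and lower the barrier slightly. The forecaster thought the methyl group on sulfur would be a spectator. The forecaster concluded that these effects would net out to one figure for the barrier, and it guessed one distance for each of the two bonds.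

Now I leave the structures and go to the calculation. Energies come first. Unless something else is named, an energy here is an electronic energy at ωB97M-V/def2-TZVP on geometries from B3LYP-D3(BJ)/def2-SVP in the gas phase, and a barrier is counted from the reactant at its lowest located minimum. For the step as a whole the calculation gives a -35.2 kcal/mol reaction energy in electronic energy between the separate, relaxed molecules of the two sides at ωB97M-V/def2-TZVP//B3LYP-D3(BJ)/def2-SVP in the gas phase. Then the climb. I take a barrier of 16.5 kcal/mol in electronic energy above the reactant at its lowest located minimum at ωB97M-V/def2-TZVP//B3LYP-D3(BJ)/def2-SVP in the gas phase. The blind forecast of 16.0 kcal/mol for the barrier in electronic energy above the reactant at its lowest located minimum at ωB97M-V/def2-TZVP//B3LYP-D3(BJ)/def2-SVP in the gas phase was 0.5 kcal/mol too low, which counts as a hit.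

Geometry is next, and I begin with the new bond. The product side has C2-C5 at 1.53 Å at the product end of the path. The optimised saddle structure has C2-C5 at 2.61 Å at the transition state. The forecast of 2.35 Å for C2-C5 was 0.26 Å too short.

Now the bond that breaks. The reactant side has C4-S7 at 1.90 Å at the reactant end of the path. The optimised saddle structure has C4-S7 at 2.39 Å at the transition state. The forecast of 2.30 Å for C4-S7 was 0.09 Å too short, which counts as a hit.

Distances are settled, so I turn to the bonding. By bond order is meant the Wiberg bond order in the IAO basis, by charge the IAO charge, at B3LYP-D3(BJ)/def2-SVP. The two bonds that form and break come to a bond order of 0.21 for C2-C5 at the transition state and a bond order of 0.38 for C4-S7. The two bonds at C8 come to a bond order of 1.35 for C8-C4 and a bond order of 1.59 for C2-C8.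

Then the two atoms that carried the formal charges. S7 has a charge of 0.73 e on S7 at the reactant end of the path and a charge of 0.49 e on S7 at the transition state. C5 has a charge of -0.61 e on C5 at the reactant end of the path and a charge of -0.46 e on C5 at the transition state.

I check the path as a whole. The path has a single stage, and along the path C4-S7 changes before C2-C5.

One question remains: how far has each bond come? C2-C5 has made 21% of its change in bond order at the transition state. C4-S7 has made 53% of its change in bond order. At the transition state, C4-S7 is further along than C2-C5. On average the two forming and breaking bonds stand at 37% of their change in bond order at the transition state. The blind forecast that the transition state would be early holds: this is an early transition state.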